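In the reaction as drawn, `C1CC1[C:6]#[N+:5][O-:1].c1coc([CH:2]=[S:7])n1>>c1coc([C@@H:2]2[O:1][N:5]=[C:6](C3CC3)[S:7]2)n1`, a cyclopropyl group sits on C6 and an oxazole ring sits on C2. C2 also carries one hydrogen and is doubly bonded to S7, while C6 is triply bonded to N5, and N5 carries O1. Partner A is `[O-:1][N+:5]#[C:6]C1CC1`, which bears O1, N5 and C6, and partner B is `[S:7]=[CH:2]c1ncco1`, which bears C2 and S7. As drawn, from left to right, this step is a 1,3-dipolar cycloaddition of a nitrile oxide to a thiocarbonyl group.

Two bonds form, C6-S7 and O1-C2, and they close a ring through O1, N5, C6, S7 and C2. C6-N5 drops to a double bond and S7-C2 drops to a single bond. Several things stay open at this stage. Does the path pass through an intermediate, or do both new bonds arise in the same step? How long are they at the saddle point, and how do they relate to each other along the way? Which partner gives electrons, what does it cost to bend each partner into shape, and how high is the barrier?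

In the calculation, the path has a single stage. The optimised saddle point has a single imaginary frequency of 279i cm-1, with C6-S7 at 2.36 Å and O1-C2 at 2.37 Å at the transition state. By bond order is meant the Wiberg bond order in the IAO basis, by charge the IAO charge, at B3LYP-D3(BJ)/def2-SVP. The new links carry a C6-S7 bond order of 0.32 at the transition state and an O1-C2 bond order of 0.20. Among the bonds present from the start, the structure has a C6-N5 bond order of 2.09, an S7-C2 bond order of 1.57 and an O1-N5 bond order of 1.40. C6-S7 has covered 31% of the way to its product bond order, and O1-C2 has covered 20% of the way to its product bond order. Along the path O1-C2 lags behind C6-S7. On average the two forming bonds stand at 26% of their change in bond order at the transition state, and the transition state is early.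

On the matter of electrons, partner A has given up 0.05 e of charge at the transition state, and partner B has taken up 0.05 e of charge at the transition state. Two orbital pairings are open between the partners, and the gap from the HOMO of partner B to the LUMO of partner A at B3LYP-D3(BJ)/def2-SVP, 6.6 eV, is larger than the gap from the HOMO of partner A to the LUMO of partner B at B3LYP-D3(BJ)/def2-SVP, 3.5 eV.

As for energies, energies are given in free energy (low modes after Grimme, 1 M) at M06-2X/def2-TZVP//B3LYP-D3(BJ)/def2-SVP in the gas phase and a barrier is counted from the separated molecules, unless something else is named. Bending the partners into shape comes at a price: the electronic distortion energy of partner A at B3LYP-D3(BJ)/def2-SVP in the gas phase, 14.3 kcal/mol, is larger than that of partner B, 3.0 kcal/mol. Set against this bending is an electronic interaction energy of -20.2 kcal/mol between the two distorted partners at the transition state at B3LYP-D3(BJ)/def2-SVP in the gas phase.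

The climb itself remains. The step has a barrier that comes to 17.0 kcal/mol in free energy (low modes after Grimme, 1 M) above the separated molecules at M06-2X/def2-TZVP//B3LYP-D3(BJ)/def2-SVP in the gas phase. It ends with a -24.9 kcal/mol reaction energy in free energy (low modes after Grimme, 1 M) between the separate, relaxed molecules of the two sides at M06-2X/def2-TZVP//B3LYP-D3(BJ)/def2-SVP in the gas phase.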